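The bonds to make and break can be read off `[BH3-:1][NH3+:8].CC(C)(Br)[CH:7]=[O:6]>>[BH2:1][NH2:8].CC(C)(Br)[CH2:7][OH:6]`: B1-H1 and H8-N8 break, and H1-C7 and H8-O6 form. One reactant is ammonia borane, a single boron-nitrogen unit. Boron B1 carries three hydrogens, H1 among them, and a negative formal charge. Nitrogen N8 carries three hydrogens, H8 among them, and a positive formal charge. The other reactant is an aldehyde. Its formyl carbon C7 bears one hydrogen and a double bond to oxygen O6, and it stands on a saturated carbon that carries a bromine and two methyl groups. One product is a bromo alcohol, in which C7-O6 drops to a single bond, C7 now bears two hydrogens and O6 bears the former H8. The other is a neutral boron-nitrogen molecule, in which B1 and N8 each bear two hydrogens and neither atom has a formal charge.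

The numbers of 41 reactions of our own computing, each, as drawn, a transfer of two hydrogens from an amine borane to a carbonyl group, stand together on a card (a summary in numbers, counted over reactions of one class) of this reaction's class; these reactions all pair ammonia borane with an aldehyde whose formyl group stands on a saturated carbon, or a ketone, or an amine borane with formaldehyde, an aldehyde whose formyl group stands on a saturated carbon, or a ketone; in all they have 8 to 11 non-hydrogen atoms. Measured from the separated molecules, every barrier here is an electronic energy at ωB97M-V/def2-TZVP//B3LYP-D3(BJ)/def2-SVP in the gas phase. The barriers on the card centre on a median of 3.4 kcal/mol and, for eight of ten, stay between 1.3 kcal/mol and 7.8 kcal/mol. With each member left out in turn, the median of the others misses its barrier by 2.3 kcal/mol on the mean and comes within two kcal/mol for 46% of them. Left out in its turn, this reaction is given 3.6 kcal/mol. Calculated, this reaction's barrier is 2.3 kcal/mol. Against the card's middle eight tenths this barrier lies inside the span. The estimate is 1.3 kcal/mol too high; this miss is smaller than the card's mean error, 2.3 kcal/mol. At the saddle point, H8-O6: between 1.31 Å and 1.44 Å in eight of ten of the card's reactions, 1.38 Å by the card's estimate, 1.44 Å in the calculation; H1-C7: between 1.37 Å and 1.42 Å in eight of ten of the card's reactions, 1.40 Å by the card's estimate, 1.41 Å in the calculation; H8-N8: between 1.11 Å and 1.18 Å in eight of ten of the card's reactions, 1.14 Å by the card's estimate, 1.11 Å in the calculation; B1-H1: between 1.35 Å and 1.38 Å in eight of ten of the card's reactions, 1.36 Å by the card's estimate, 1.36 Å in the calculation.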